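In `C[C:9](=[CH2:7])[C:4](F)=[CH2:1].Brc1ccc(C[CH:2]=[O:6])cc1>>C[C:9]1=[C:4](F)[CH2:1][O:6][C@@H:2](Cc2ccc(Br)cc2)[CH2:7]1`, a fluorine sits on C4 and a methyl group on C9, the two inner carbons of the diene, while C1 and C7 are bare methylene ends. The aldehyde carbon C2 carries one hydrogen and a benzyl group with a bromine on its ring. C7-C2 and C1-O6 form. C2-O6 drops to a single bond, C7-C9 and C4-C1 drop to single bonds, and C9-C4 rises to a double bond, so a six-membered ring closes. The step drawn here, read from left to right, is a hetero-Diels-Alder reaction of a diene with a heterodienophile.

The forecaster judged that neither the methyl group nor the fluorine would activate the diene strongly. It reasoned that the aldehyde would be a sluggish partner because it bore only a benzyl group. The forecaster reasoned that two pi bonds would be traded for two sigma bonds. It expected a clear release of energy, but it thought the strong carbonyl pi bond would keep that release below an all-carbon analogue.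

From here on, what follows is electronic energy at ωB97M-V/def2-TZVP on geometries from B3LYP-D3(BJ)/def2-SVP in the gas phase, with each barrier counted from the separated molecules, wherever nothing else is named. The calculation places the saddle point at a barrier of 25.9 kcal/mol in electronic energy above the separated molecules at ωB97M-V/def2-TZVP//B3LYP-D3(BJ)/def2-SVP in the gas phase. On the height of the climb, the blind forecast of 28.0 kcal/mol for the barrier in electronic energy above the separated molecules at ωB97M-V/def2-TZVP//B3LYP-D3(BJ)/def2-SVP in the gas phase proved 2.1 kcal/mol too high.

Zero-point energy is the energy of vibration that a molecule keeps even in its lowest state. With that term included, the saddle point sits at a barrier of 27.6 kcal/mol in electronic energy with zero-point energy above the separated molecules at ωB97M-V/def2-TZVP//B3LYP-D3(BJ)/def2-SVP in the gas phase. Enthalpy brings a barrier of 27.0 kcal/mol in enthalpy above the separated molecules at ωB97M-V/def2-TZVP//B3LYP-D3(BJ)/def2-SVP in the gas phase. Harmonic free energy brings a barrier of 41.0 kcal/mol in free energy (harmonic, 1 atm) above the separated molecules at ωB97M-V/def2-TZVP//B3LYP-D3(BJ)/def2-SVP in the gas phase. The low-mode treatment yields a barrier of 41.9 kcal/mol in free energy (low modes after Grimme, 1 atm) above the separated molecules at ωB97M-V/def2-TZVP//B3LYP-D3(BJ)/def2-SVP in the gas phase. A change of standard state yields a barrier of 39.1 kcal/mol in free energy (harmonic, 1 M) above the separated molecules at ωB97M-V/def2-TZVP//B3LYP-D3(BJ)/def2-SVP in the gas phase. With both changes in place, the calculation arrives at a barrier of 40.0 kcal/mol in free energy (low modes after Grimme, 1 M) above the separated molecules at ωB97M-V/def2-TZVP//B3LYP-D3(BJ)/def2-SVP in the gas phase.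

Now the same structures under other methods: the barrier in electronic energy above the separated molecules in the gas phase, always with the saddle point and the minima on both sides as optimised at B3LYP-D3(BJ)/def2-SVP, comes to 19.6 kcal/mol at B3LYP-D3(BJ)/def2-SVP, 18.4 kcal/mol at B3LYP-D3(BJ)/6-31G(d), 20.5 kcal/mol at PBE0-D3(BJ)/def2-TZVP, 26.4 kcal/mol at ωB97X-D/def2-TZVP and 25.9 kcal/mol at ωB97M-V/def2-TZVP. For the first swap, in electronic energy in the gas phase, the change from B3LYP-D3(BJ)/def2-SVP to B3LYP-D3(BJ)/6-31G(d)//B3LYP-D3(BJ)/def2-SVP lowers the barrier, counted from the separated molecules, by 1.2 kcal/mol. For the second, in electronic energy in the gas phase, the change from B3LYP-D3(BJ)/def2-SVP to PBE0-D3(BJ)/def2-TZVP//B3LYP-D3(BJ)/def2-SVP moves the barrier, counted from the separated molecules, by 0.9 kcal/mol: the two values count as about the same. With the third, in electronic energy in the gas phase, the change from B3LYP-D3(BJ)/def2-SVP to ωB97X-D/def2-TZVP//B3LYP-D3(BJ)/def2-SVP raises the barrier, counted from the separated molecules, by 6.8 kcal/mol.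

The solvent shifts come last: the barrier, counted from the separated molecules, rises by 2.3 kcal/mol on the way from the gas phase into a conductor-like polarizable continuum model of acetonitrile, at B3LYP-D3(BJ)/def2-SVP, in electronic energy, and the barrier, counted from the separated molecules, rises by 1.9 kcal/mol on the way from the gas phase into the SMD (solvation model based on density) continuum model of acetonitrile, at B3LYP-D3(BJ)/def2-SVP, in electronic energy. For the other solvent, the barrier, counted from the separated molecules, rises by 1.2 kcal/mol on the way from the gas phase into a conductor-like polarizable continuum model of toluene, at B3LYP-D3(BJ)/def2-SVP, in electronic energy.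

What remains is where the step leads. The step has a reaction energy that comes to -28.1 kcal/mol in electronic energy between the separate, relaxed molecules of the two sides at ωB97M-V/def2-TZVP//B3LYP-D3(BJ)/def2-SVP in the gas phase. The blind forecast of -22.0 kcal/mol for the reaction energy in electronic energy between the separate, relaxed molecules of the two sides at ωB97M-V/def2-TZVP//B3LYP-D3(BJ)/def2-SVP in the gas phase proved 6.1 kcal/mol too high. The path shows a reaction energy that comes to -25.0 kcal/mol in electronic energy between the minima at the two ends of the path at ωB97M-V/def2-TZVP//B3LYP-D3(BJ)/def2-SVP in the gas phase. The same path shows a reaction energy that comes to -23.6 kcal/mol in electronic energy between the minima at the two ends of the path at B3LYP-D3(BJ)/def2-SVP in the gas phase.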